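From `C/[N:1]=[N+:5](\C)[N-:3]C1CC1.[CH:6]#[CH:8]>>C[N:1]1[N:5](C)[N:3](C2CC2)[CH:8]=[CH:6]1`, the bonds to make are N1-C6 and N3-C8, and none is drawn as breaking. The step drawn here, read from left to right, is a 1,3-dipolar cycloaddition of an azimine to an alkyne. The azimine `C/[N:1]=[N+:5](\C)[N-:3]C1CC1` is an open chain of three nitrogens. N1 carries a methyl group and is double-bonded to N5. N5 carries the second methyl group and the formal plus charge. N3, singly bonded to N5, carries the formal minus charge and a cyclopropyl group. The alkyne `[CH:6]#[CH:8]` has C6 and C8 joined by a triple bond, with one hydrogen on each carbon. In the drawing, N1-N5 drops to a single bond, and C6-C8 goes from triple to double. The product `C[N:1]1[CH:6]=[CH:8][N:3](C2CC2)[N:5]1C` is a five-membered ring running N1, N5, N3, C8, C6, with no formal charges. Each of its three nitrogens has three single bonds. Every barrier here is an electronic energy at B3LYP-D3(BJ)/def2-SVP; nothing was optimised in a solvent model: the gas-phase geometries are kept, and the energy in such a model is computed on them as they are; as its zero a barrier has the separated molecules. For this step the calculation gives a barrier of 11.8 kcal/mol in the gas phase and of 15.6 kcal/mol in a conductor-like polarizable continuum model of acetonitrile, a shift of +3.8 kcal/mol with the change of medium. Taking the 406 counted steps of the class together, a median shift of +3.6 kcal/mol is found, and a span of +1.4 kcal/mol to +5.9 kcal/mol for eight of ten; this step is one of the counted; it lies within that span. Where a further step of this class comes in, the class's rule gives that step's barrier in the conductor-like model of acetonitrile as the one in the gas phase plus 3.6 kcal/mol, in most cases within 2.3 kcal/mol, the farthest that the span runs from its median; the margin is as wide as the shift scatters in the class and says nothing of a model's accuracy; more than half of the median shift is margin here (2.3 kcal/mol of 3.6 kcal/mol): the direction carries to a further step, the size much less so. On the present step 11.8 kcal/mol plus 3.6 kcal/mol comes out at 15.4 kcal/mol; computed in the conductor-like model of acetonitrile, the barrier is 15.6 kcal/mol, so that 0.2 kcal/mol lies between the two, inside the margin; without the 3.6 kcal/mol of the rule the gap is 3.8 kcal/mol.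

How often such an estimate holds was counted on some computed cases of the class; for further cases it may hold less often.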